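`CC(C)C(C)[CH2:7][C:6](=O)[OH:8]`

Begin with the ring of four reacting atoms at the saddle point, C7, C6, O8 and H8, and find them in the reaction as drawn: `CC(C)C(C)[CH2:7][C:6](=O)[OH:8]>>CC(C)C(C)[CH3:7].O=[C:6]=[O:8]`. The steps classed with this one are steps that start from one molecule, taken from two public data sets and computed anew; they share one pattern of bonds with it: a carbon-hydrogen bond forms, a carbon-carbon bond breaks, a hydrogen-oxygen bond breaks and a carbon-oxygen single bond becomes a double bond. Membership goes by the changing bonds and by which of them share an atom, not by what else the molecule bears; the largest member has 10 non-hydrogen atoms.

What are you looking at on the left? A carboxylic acid, a single molecule, with a branched saturated carbon chain behind its acid group. Which atoms of it react? C6 is the carbon of the acid group: it bears an unlabelled doubly bonded oxygen, the hydroxyl oxygen O8 and the methylene carbon C7. O8 bears H8. C7 bears two hydrogens, and its remaining bond runs to a carbon that carries one hydrogen, a methyl group and an isopropyl group. You find no formal charge anywhere in the drawing.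

Now read the changes from the two sides. The O8-H8 bond breaks. C7-C6 breaks too, and the molecule parts in two. C7-H8 is the new bond at the carbon end, and C6-O8 rises to a double bond. What stands on the right? A saturated hydrocarbon of six carbons, in which C7 is now a methyl carbon bearing the former H8, and carbon dioxide, in which C6 bears two doubly bonded oxygens.

The two barriers are taken from the minimum at the reactant end of the path; one level serves throughout, B3LYP-D3(BJ)/def2-SVP in the gas phase, for geometries and harmonic frequencies too; in this class one molecule passes through the saddle point. The zero-point energy is the vibrational energy left at absolute zero; the saddle point's share less the starting point's is added to the electronic barrier. -5.1 kcal/mol: that is the correction of this step, whose barrier is 67.5 kcal/mol in electronic energy and 62.4 kcal/mol with zero-point energy. The class is counted over 191 steps: their median correction is -4.9 kcal/mol, and four in five of them fall between -5.7 kcal/mol and -3.9 kcal/mol; the step told here lies inside that range. With 4.9 kcal/mol taken off, the electronic barrier met the barrier with zero-point energy within 1.0 kcal/mol in at least four of five counted steps; the same serves for a further step of the class. For this step the median correction gives 62.6 kcal/mol, the computed barrier 62.4 kcal/mol: a gap of 0.2 kcal/mol, inside the margin.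

How often such an estimate holds was counted on some computed cases of the class; for further cases it may hold less often.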